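On the drawing `CC(C)(C)C[C:1]#[CH:5].C[S:6][OH:8]>>CC(C)(C)C[C:1](=[CH2:5])[S@:6](C)=[O:8]` the work is plain: C5-H8 has to form, C1-S6 has to form, and O8-H8 has to break. The product `[CH2:5]=[C:1](CC(C)(C)C)[S@:6](C)=[O:8]` has the hydrogen on the terminal carbon C5, the sulfur S6 on C1, and O8 on sulfur with its hydrogen gone.

A synthetic chemist reads the pair as a swap of one side chain on a terminal alkyne. The alkyne `[CH:5]#[C:1]CC(C)(C)C` carries a tert-butyl group on the methylene attached to C1. The alkyne `[CH:5]#[C:1]Cc1ccccc1F` carries a 2-fluorophenyl group in that spot. The partner `CSO` is the same in both, and nothing else in the two reactions differs. The changed group sits on no reacting atom: one methylene stands between it and C1, and C1 is an atom that takes a new bond.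

What does a swap one carbon away from C1 do to the barrier? Does the transition state answer at C1-S6, the bond nearest the change, or at the hydrogen moving between O8 and C5?

For what comes next, energies are given in electronic energy at ωB97M-V/def2-TZVP//B3LYP-D3(BJ)/def2-SVP in the gas phase and a barrier is counted from the complex of the two partners, unless something else is named. On the barrier itself, going from the 2-fluorophenyl member to the tert-butyl member raises the barrier in electronic energy above the complex of the two partners at ωB97M-V/def2-TZVP//B3LYP-D3(BJ)/def2-SVP in the gas phase by 1.9 kcal/mol, from 18.9 kcal/mol to 20.8 kcal/mol.

Now the transition states, one member at a time. The tert-butyl member shows C5-H8 at 1.42 Å and C1-S6 at 2.39 Å and O8-H8 at 1.18 Å at the transition state of the tert-butyl member. The 2-fluorophenyl member shows C5-H8 at 1.46 Å and C1-S6 at 2.37 Å and O8-H8 at 1.15 Å at the transition state of the 2-fluorophenyl member.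

Put the two sets of distances side by side and read them bond by bond. To judge how far each bond has come, bond orders are Wiberg bond orders in the IAO basis, at B3LYP-D3(BJ)/def2-SVP. Start at C1-S6, the new bond on the carbon next to the methylene that carries the group. Then take O8-H8, and then the step as a whole. The two members are about the same in the C1-S6 distance, the O8-H8 distance, the mean share of their change in bond order that the three forming and breaking bonds have made and the synchronicity, all at the transition state.

That leaves C5-H8, where the hydrogen arrives on the terminal carbon. Here C5-H8 at the transition state of the tert-butyl member, 1.42 Å, is shorter than that bond at the transition state of the 2-fluorophenyl member, 1.46 Å.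

How do the two bonds to the moving hydrogen stand within each member? O8-H8 and C5-H8 are about equally far along at the transition state of the tert-butyl member. At the transition state of the 2-fluorophenyl member, O8-H8 and C5-H8 are about equally far along.

Where does the step end? The reaction energy in electronic energy between the minima at the two ends of the path at ωB97M-V/def2-TZVP//B3LYP-D3(BJ)/def2-SVP in the gas phase for the 2-fluorophenyl member, -25.5 kcal/mol, is lower than that for the tert-butyl member, -22.3 kcal/mol.

One more pair of barriers remains. The tert-butyl member has a barrier for the tert-butyl member of 17.5 kcal/mol in electronic energy above the complex of the two partners at B3LYP-D3(BJ)/def2-SVP in the gas phase. The 2-fluorophenyl member has a barrier for the 2-fluorophenyl member of 16.1 kcal/mol in electronic energy above the complex of the two partners at B3LYP-D3(BJ)/def2-SVP in the gas phase.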